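What sits on the reacting atoms? As drawn, the step is `C/[N:1]=[C:6](c1ccoc1)/[CH:2]=[CH:3]\[O:4][SiH:8](C)C>>C[N:1](/[C:6](c1ccoc1)=[CH:2]\[CH:3]=[O:4])[SiH:8](C)C`. N1 carries a methyl group and C6 carries a furan ring. C2 and C3 each carry one hydrogen. O4 stands between C3 and Si8, and Si8 carries two methyl groups and one hydrogen. As drawn, from left to right, this step is a 1,5-shift of a silyl group from oxygen to nitrogen. N1-Si8 forms and O4-Si8 breaks. C6-C2 rises to a double bond and C3-O4 rises to a double bond, while N1-C6 drops to a single bond and C2-C3 drops to a single bond.

What should this move cost? From the structures one would expect the new bond to silicon to form with no full rupture of the old one beforehand. The forecaster judged the imine nitrogen a reasonable nucleophile toward silicon. It reasoned that the cis enol ether would already hold O4 and N1 on the same side. And the balance of the step? The forecaster argued that trading a silicon-oxygen bond for a silicon-nitrogen bond would be costly, since silicon should bind oxygen more strongly. It reasoned that the product would gain from the nitrogen lone pair delocalizing through C6 and C2 into the C3-O4 carbonyl. It concluded that the penalty at silicon would still dominate, leaving the step uphill.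

What must be fixed before any number means something? Here the level is ωB97M-V/def2-TZVP//B3LYP-D3(BJ)/def2-SVP in the gas phase and the energies are given in electronic energy, unless something else is named; a barrier is counted from the reactant at its lowest located minimum. For this saddle point the calculation finds a 3.6 kcal/mol barrier in electronic energy above the reactant at its lowest located minimum at ωB97M-V/def2-TZVP//B3LYP-D3(BJ)/def2-SVP in the gas phase. The blind forecast of 25.0 kcal/mol for the barrier in electronic energy above the reactant at its lowest located minimum at ωB97M-V/def2-TZVP//B3LYP-D3(BJ)/def2-SVP in the gas phase came out 21.4 kcal/mol too high.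

What do the other kinds of energy say? With zero-point energy the step has a 4.1 kcal/mol barrier in electronic energy with zero-point energy above the reactant at its lowest located minimum at ωB97M-V/def2-TZVP//B3LYP-D3(BJ)/def2-SVP in the gas phase.

The enthalpy of activation is the enthalpy of the saddle point minus that of the reactant. For this step the calculation arrives at a 3.2 kcal/mol barrier in enthalpy above the reactant at its lowest located minimum at ωB97M-V/def2-TZVP//B3LYP-D3(BJ)/def2-SVP in the gas phase.

What does the harmonic treatment bring once free energy is asked for? It brings a 6.1 kcal/mol barrier in free energy (harmonic, 1 atm) above the reactant at its lowest located minimum at ωB97M-V/def2-TZVP//B3LYP-D3(BJ)/def2-SVP in the gas phase. And the low modes? Handled after Grimme, they give a 5.3 kcal/mol barrier in free energy (low modes after Grimme, 1 atm) above the reactant at its lowest located minimum at ωB97M-V/def2-TZVP//B3LYP-D3(BJ)/def2-SVP in the gas phase. Does the standard state matter? The route after Grimme now gives a 5.3 kcal/mol barrier in free energy (low modes after Grimme, 1 M) above the reactant at its lowest located minimum at ωB97M-V/def2-TZVP//B3LYP-D3(BJ)/def2-SVP in the gas phase.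

How much hangs on the functional and basis set? The barrier in electronic energy above the reactant at its lowest located minimum in the gas phase, always with the saddle point and the minima on both sides as optimised at B3LYP-D3(BJ)/def2-SVP, comes to 3.6 kcal/mol at B3LYP-D3(BJ)/def2-SVP, 4.2 kcal/mol at B3LYP/6-31G(d), 2.2 kcal/mol at PBE0-D3(BJ)/def2-TZVP, 4.5 kcal/mol at ωB97X-D/6-311+G(d,p) and 3.6 kcal/mol at ωB97M-V/def2-TZVP. Set against the geometry's own level, going from B3LYP-D3(BJ)/def2-SVP to PBE0-D3(BJ)/def2-TZVP//B3LYP-D3(BJ)/def2-SVP, in electronic energy in the gas phase, lowers the barrier, counted from the reactant at its lowest located minimum, by 1.4 kcal/mol.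

Where does the step lead? The path ends with a 0.4 kcal/mol reaction energy in electronic energy between the minima at the two ends of the path at ωB97M-V/def2-TZVP//B3LYP-D3(BJ)/def2-SVP in the gas phase. The blind forecast of 7.0 kcal/mol for the reaction energy in electronic energy between the separate, relaxed molecules of the two sides at ωB97M-V/def2-TZVP//B3LYP-D3(BJ)/def2-SVP in the gas phase came out 6.6 kcal/mol too high.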